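`C[N:5]=[N+:4]=[N-:2].C[C:1]([N+](=O)[O-])=[CH2:7]>>C[N:5]1[N:4]=[N:2][C@:1](C)([N+](=O)[O-])[CH2:7]1`

`CC[N:5]=[N+:4]=[N-:2].C[C:1]([N+](=O)[O-])=[CH2:7]>>CC[N:5]1[N:4]=[N:2][C@@:1](C)([N+](=O)[O-])[CH2:7]1`

Each of the two reactions drawn here, read from left to right, is a 1,3-dipolar cycloaddition of an azide to an alkene.

One swap, and that's all of it: the methyl member has a methyl group on N5 of the azide, the ethyl member an ethyl group on that same atom. Nothing else differs between the drawings except the configuration drawn at C1 of the product, which is arbitrary: each reaction gives both enantiomers. N5 gains a bond in the reaction, so the changed group stands directly on a reacting atom. Azide in each member: a chain N5, N4, N2, formal plus on N4, formal minus on N2. The partner is the same molecule in both members, a nitroalkene. Its double bond is C7-C1; C1 carries a methyl group and a nitro group, and C7 is a bare methylene end. Two bonds form, in both members: N5-C7 and N2-C1. Nothing is drawn as coming apart completely. C7-C1 drops to a single bond, and N5-N4 drops to a single bond. Product in each member: a five-membered triazoline ring running N5, N4, N2, C1, C7, with a double bond between N4 and N2. C1 keeps its methyl and nitro groups, C7 is now a ring methylene, and N5 still holds the methyl or ethyl group.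

One set of geometries, from B3LYP-D3(BJ)/def2-SVP, serves both kinds of energy, and the harmonic frequencies come from there too; the level and the medium stay the same throughout: B3LYP-D3(BJ)/def2-SVP, in the gas phase; at 1.0 kcal/mol or less a gap counts as too close to call; either member's barrier starts from the separated molecules; 298.15 K and 1 atm, ideal gas, are the conditions of the free energies; at the saddle point the two molecules move as one: of two molecules' translation and rotation only one molecule's is left, and the free energy counts that loss where the electronic energy does not.

The methyl member comes to a barrier of 10.1 kcal/mol in electronic energy, the ethyl member to one of 8.9 kcal/mol: the two lie 1.2 kcal/mol apart, and the ethyl member has the lower barrier.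

The methyl member's barrier stands at 24.3 kcal/mol and the ethyl member's at 23.5 kcal/mol in free energy, a gap of 0.8 kcal/mol: too close to call.

The change from electronic energy to free energy moves the methyl member's barrier by +14.2 kcal/mol and the ethyl member's by +14.6 kcal/mol: the gap (the ethyl member's barrier less the methyl member's) goes from -1.2 kcal/mol to -0.8 kcal/mol and so moves by 0.4 kcal/mol.

Across 490 counted pairs of 505 reactions in this class, 13.8 kcal/mol is the median size of a barrier's move and 0.5 kcal/mol that of a gap's; eight of ten gaps move by 1.0 kcal/mol or less; counted over the 278 pairs whose gap is called in electronic energy: the same order in free energy in 222, the other order in none, too close to call in 56; this pair is one of those counted.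

For a further pair of this class, take the gap in electronic energy as the estimate of the gap in free energy, usually to within 1.0 kcal/mol; against a gap's 0.5 kcal/mol, a barrier's own median move is 13.8 kcal/mol: twice as much or more; how true the harmonic treatment is lies outside these numbers.

Worked on this pair: a move of 0.4 kcal/mol, within the 1.0 kcal/mol that eight of ten keep; the order of the two is called in electronic energy and too close to call in free energy.

How often such an estimate holds was counted on some computed cases of the class; for further cases it may hold less often.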